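Start at the reactant end of the path, before any bond has started to change, with two molecules and the reaction that joins them: `COC(=O)[c:7]1c(=O)o[cH:5][cH:1][cH:8]1.C[C:3](CO)=[CH2:4]>>COC(=O)[C@@:7]12C(=O)O[C@@H:5]([CH:1]=[CH:8]1)[C@:3](C)(CO)[CH2:4]2`. The step drawn here, read from left to right, is a Diels-Alder reaction of a 2-pyrone with an alkene.

One molecule, `COC(=O)[c:7]1[cH:8][cH:1][cH:5]oc1=O`, is a six-membered unsaturated lactone. Going round its ring, the atoms are C7, the lactone carbonyl carbon, the ring oxygen, C5, C1 and C8. Written with localised bonds, C7-C8 and C1-C5 are the double bonds of the ring, and C8-C1 is the single bond between them. The four carbons C7, C8, C1 and C5 are the ones that react, and they differ in what they bear. C7 carries the ester group, a methyl ester, and its other ring neighbour is the lactone carbonyl carbon. It has no hydrogen. C5 has one hydrogen and is bonded to the ring oxygen. C8 and C1 each have one hydrogen and no other substituent.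

The other molecule, `[CH2:4]=[C:3](C)CO`, is an alkene with both of its substituents on one carbon. C3 bears a methyl group and a hydroxymethyl group, whereas C4 is a methylene end with two hydrogens.

The labels pair the ends of the two pi systems. C7-C4 forms, joining the ester-bearing carbon to the methylene end. C5-C3 forms, joining the carbon next to the ring oxygen to the carbon with the methyl and hydroxymethyl groups. These are the two new bonds, and no bond breaks outright. Four bonds change order instead: C8-C1 rises to a double bond, while C7-C8, C1-C5 and C4-C3 each drop to a single bond.

The product, `COC(=O)[C@:7]12[CH:8]=[CH:1][C@H:5](OC1=O)[C@:3](C)(CO)[CH2:4]2`, is bridged, with C7 and C5 as its bridgeheads. Three two-atom bridges link them: the lactone carbonyl carbon with the ring oxygen, the doubly bonded pair C8 and C1, and the saturated pair C4 and C3. The atoms C7, C8, C1, C5, C3 and C4 make up a new six-membered ring. C7 now bears no hydrogen and four carbon neighbours, and C3 likewise. As drawn, C7, C5 and C3 are stereocentres.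

A bond's progress is the share made of its change in Wiberg bond order from end to end of the path; the energies, electronic, in the gas phase, at B3LYP-D3(BJ)/def2-SVP, count from the complex of the two partners. 27.6 kcal/mol is the barrier, -13.1 kcal/mol the reaction energy. The saddle point in numbers: C7-C4 2.28 Å (bond order 0.34) and C5-C3 2.14 Å (bond order 0.40). On the mean the two forming bonds have come 39% of their way at the saddle point; the 32 steps of its class computed alike show a median of 40%, eight of ten between 37% and 42%: this step lies inside that span. Cut in two at their median reaction energy, -13.6 kcal/mol, these steps part so: the more downhill half has its saddle points at a median of 40%, the other half at 42%: in this class the bonds have come less far at the saddle points of the more downhill steps; this step is of the less downhill half. Taken class by class, 116 classes computed alike: the classes' saddle points lie at a median of 27% in the third with the most downhill median reaction energies (-107.7 kcal/mol to -31.9 kcal/mol), 40% in the middle third, 51% in the third at the uphill end (-6.0 kcal/mol to +37.8 kcal/mol); this step's class, at -13.6 kcal/mol, belongs to the middle third; for related steps textbooks know this direction, the more downhill the earlier the saddle point, as the Hammond postulate. Within 3 points of the median of this step's class: there lie eight of ten or more of its steps, and so much a next step of the class has to allow for; less far the more downhill that next step is. With the geometries unchanged, a better level, ωB97M-V/def2-TZVP, gives this step a reaction energy of -21.4 kcal/mol. At ωB97M-V/def2-TZVP the median reaction energy for this step's class would be about -21 kcal/mol in place of -13.6 kcal/mol.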